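At the reactant end of the path stands `O[C:3]([C:1](=[O:2])[NH2:9])=[CH2:6]`. C3 carries a hydroxyl group, it is joined by a double bond to the methylene carbon C6, and it is joined by a single bond to the carbonyl carbon C1. C1 in turn holds the oxygen O2 and the amino nitrogen N9. The product is `O[C:3](=[C:1]=[O:2])[CH2:6][NH2:9]`, in which the amino group sits on C6 and C1 keeps only C3 and O2 as neighbours.

Comparing the two drawings gives the list of changes. N9-C6 forms. C1-N9 breaks. C3-C6 drops to a single bond, and C1-C3 rises to a double bond. The amino group thus moves from one end of the three-carbon chain to the other, and the atoms N9, C1, C3 and C6 make up a ring of four atoms at the transition state.

Three things are open. Where do the two bonds to nitrogen stand at the start of the stretch in which the bonds change, and what is the energy there? Where on that stretch does the transition state lie, and what do the two bonds look like at it? How high is the barrier?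

Two conventions come in here. For the energies, what follows is electronic energy at B3LYP-D3(BJ)/def2-SVP in the gas phase wherever nothing else is named, with each barrier counted from the minimum at the reactant end of the path. For the bonds, the bond orders are of Wiberg's kind, in the IAO basis and the charges are IAO charges.

The thing to look at in the molecule is the distance from N9 to the methylene carbon, next to the bond that still ties N9 to the carbonyl carbon. The calculation gives that at 1% of the stretch of the path in which the bonds change the electronic energy at B3LYP-D3(BJ)/def2-SVP in the gas phase is 17.3 kcal/mol above the minimum at the reactant end of the path, with N9-C6 at 2.53 Å (bond order 0.03), C1-N9 at 1.40 Å (1.14).

Next, the eye stays on the same two contacts of nitrogen and moves along to the top of the profile. Where is that top? According to the calculation, the transition state comes at 42% of the stretch of the path in which the bonds change. Measured in another way, judged by how far the bond changes have come, the transition state is central.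

What do the two bonds to N9 look like at that place, with nitrogen held between C6 and C1 in the ring of four? The calculation finds that at 42% of the stretch of the path in which the bonds change the electronic energy at B3LYP-D3(BJ)/def2-SVP in the gas phase is 74.9 kcal/mol above the minimum at the reactant end of the path, with N9-C6 at 1.88 Å (bond order 0.60), C1-N9 at 1.54 Å (0.83).

How does each of the two bonds run through its own change? For the new bond the calculation gives that N9-C6 is half changed at 39% of the stretch of the path in which the bonds change. For the old bond it gives that C1-N9 is half changed at 57% of that stretch.

Is there a pause anywhere on the way, or does the whole set of changes run through in one go? By the calculated profile, along the path the bonds change in one stage.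

That leaves the height of the climb. The calculation gives a 74.9 kcal/mol barrier in electronic energy above the minimum at the reactant end of the path at B3LYP-D3(BJ)/def2-SVP in the gas phase. On the same geometries the calculation with the second functional gives a 75.8 kcal/mol barrier in electronic energy above the minimum at the reactant end of the path at ωB97M-V/def2-TZVP//B3LYP-D3(BJ)/def2-SVP in the gas phase.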